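`C[C-:1](C)[NH+:7]=[CH2:5].C[CH3:2]`

Let us take stock of the bonds, and then walk the path. Two bonds have to be made here: C1-H2 forms and C5-C2 forms. One bond, C2-H2, breaks. With the C5-N7 double bond dropping to a single bond, that is the whole bookkeeping as drawn, and you can check it against the labelled reaction `C[C-:1](C)[NH+:7]=[CH2:5].C[CH3:2]>>C[CH:1](C)[NH:7][CH2:5][CH2:2]C`.

Now look at who brings what. The one partner, `C[C-:1](C)[NH+:7]=[CH2:5]`, is a chain of three reacting atoms: C1, which carries two methyl groups and a formal negative charge; N7, which carries a hydrogen and a formal positive charge; and C5, a methylene end drawn with a double bond to N7. The other partner is ethane, `C[CH3:2]`, and it contributes the carbon C2 and the hydrogen H2 that stands on it. What comes out? A single molecule, `C[CH:1](C)[NH:7][CH2:5][CH2:2]C`, in which the former H2 is on C1 and C2 is joined to C5. In the drawing of the product the link from N7 to C5 is a single bond, and the formal charges are gone.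

Count the reacting atoms: C1, N7, C5, C2, H2. At the transition state they form a ring of five atoms.

That leaves you with questions the drawing cannot settle. Where on the path does the transition state lie? Which of the two new bonds has come further there? Does the path have one stage or several? And how high is the barrier?

Two conventions, each said once. On the bond orders: the bond orders are of Wiberg's kind, in the IAO basis. On the energies: the level is B3LYP-D3(BJ)/def2-SVP in the gas phase and the energies are given in electronic energy, unless something else is named; a barrier is counted from the complex of the two partners.

We start at the reactant end, and what you look at is the hydrogen H2 and its two carbons, and the gap from C5 to C2. In the calculation, at 1% of the stretch of the path in which the bonds change the electronic energy at B3LYP-D3(BJ)/def2-SVP in the gas phase is 16.2 kcal/mol above the complex of the two partners, with C1-H2 at 1.88 Å (bond order 0.06), C5-C2 at 2.80 Å (0.04), C2-H2 at 1.10 Å (0.90).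

Where is the top? According to the computed path, the transition state comes at 34% of the stretch of the path in which the bonds change. Is that a reactant-like or a product-like place? Judged by how far the bond changes have come, the transition state is central. And the two new bonds at that point? C1-H2 is further along than C5-C2 at the transition state.

You may also ask when each bond passes the midpoint of its own change. For the new bond to hydrogen, C1-H2 reaches half of its change at 32% of the stretch of the path in which the bonds change. For the old one, C2-H2 reaches half of its change at 32% of that stretch. For the new carbon-carbon bond, C5-C2 reaches half of its change at 40% of that stretch.

Move on past the top and look at the same three contacts again: to which carbon does H2 now belong, and where does C2 stand relative to C5? Here at 50% of the stretch of the path in which the bonds change the electronic energy at B3LYP-D3(BJ)/def2-SVP in the gas phase is 33.6 kcal/mol above the complex of the two partners, with C1-H2 at 1.13 Å (bond order 0.80), C5-C2 at 2.51 Å (0.60), C2-H2 at 1.78 Å (0.14).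

Is there any resting place on the way, an intermediate? As for the profile, the path has a single stage.

Now the height. The top of this path stands for a 39.6 kcal/mol barrier in electronic energy above the complex of the two partners at B3LYP-D3(BJ)/def2-SVP in the gas phase. With the energy evaluated again on the same geometries, the result is a 40.8 kcal/mol barrier in electronic energy above the complex of the two partners at ωB97M-V/def2-TZVP//B3LYP-D3(BJ)/def2-SVP in the gas phase.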